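`C[C:8](=O)[C:3](C)(O)[C:2]#[CH:1]`

Bonds to be made and broken: look for C8-C1 and C3-C8 in this reaction, `C[C:8](=O)[C:3](C)(O)[C:2]#[CH:1]>>C[C:8](=O)[CH:1]=[C:2]=[C:3](C)O`. The steps of its class are taken from two public data sets and computed anew: those in which the same pattern of bonds between the same elements forms, breaks and changes in order.

Which molecule do you start from? Read the left side with me. You have a ketone and a tertiary propargylic alcohol in one small molecule. C3 carries four groups: a methyl group, a hydroxyl group, the acetyl group through C8, and the ethynyl group through C2. C8 is the carbonyl carbon of that acetyl group, so it bears its oxygen and a methyl group beside its bond to C3. C2 and C1 share the carbon-carbon triple bond, and C1 is the terminal carbon, with one hydrogen.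

What has to change? C3-C8 breaks, so the acetyl group leaves C3. C8-C1 forms, so the same acetyl group is now bound to the terminal carbon. The two remaining changes lie along the chain of three carbons: C1-C2 drops to a double bond, and C3-C2 rises to a double bond. All of this is one step. Which atoms take part? You need four: C1, C2, C3 and C8, and at the saddle point these reacting atoms form a ring of four atoms. The oxygen and the methyl group on C8 stay where they are, and so do the hydroxyl group and the methyl group on C3.

And what is new in the product? It is an allene: C1, C2 and C3 stand in a row, joined by two double bonds. C1 now bears the acetyl group beside its hydrogen.

Electronic energies in the gas phase, barriers from the minimum at the reactant end of the path; both levels on geometries from B3LYP-D3(BJ)/def2-SVP. Between M06-2X/def2-TZVP and ωB97M-V/def2-TZVP this step's barrier moves by +1.5 kcal/mol: from 56.0 kcal/mol to 57.5 kcal/mol. Of its class 32 steps are computed alike: for them that move has a median of +1.2 kcal/mol, and eight of ten lie between -1.4 kcal/mol and +1.7 kcal/mol: this step lies inside that span. In eight of ten or more of these steps the class's median, added to the barrier at M06-2X/def2-TZVP, gave the barrier at ωB97M-V/def2-TZVP to within 2.6 kcal/mol: on a next step of the class computed alike allow for that much. This step's own sum, 57.2 kcal/mol, misses its barrier at ωB97M-V/def2-TZVP by 0.3 kcal/mol: within the allowance; without the median added the miss is 1.5 kcal/mol; this step is one of the 32 steps counted.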